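`CCC(=O)[C:9](/[CH:7]=[CH:5]\[CH:6]=[CH2:4])=[CH2:1]`

The propanoyl group, a carbonyl carbon that bears an ethyl group, sits directly on C9 of `CCC(=O)[C:9](/[CH:7]=[CH:5]\[CH:6]=[CH2:4])=[CH2:1]`, and it is the only substituent on the open carbon chain. Besides this group, C9 carries the methylene end C1 through a double bond and C7 through a single bond. From C7 the chain runs on through a double bond to C5, a single bond to C6, and a double bond to the other methylene end, C4. As drawn, the double bond between C7 and C5 has C9 and C6 cis to each other. The chain of six carbons therefore holds three double bonds separated by two single bonds. C7, C5 and C6 each bear one hydrogen, and C1 and C4 each bear two. The carbonyl carbon, its oxygen and the ethyl group lie outside this chain, and none of their bonds changes.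

In the reaction, C4-C1 forms and joins the two methylene ends. In the same step, C9-C1, C4-C6 and C5-C7 each drop to a single bond, while C7-C9 and C6-C5 each rise to a double bond. No bond breaks.

The product is `CCC(=O)[C:9]1=[CH:7][CH:5]=[CH:6][CH2:4][CH2:1]1`, a six-membered carbocycle with two ring double bonds, separated by one ring single bond. Going round the ring from C9, a double bond leads to C7, a single bond to C5, a double bond to C6, and single bonds then lead through C4 and C1 back to C9. The propanoyl group stays on C9, which is now a ring carbon, so the carbonyl group stands on a ring double bond. C1 and C4 end up as adjacent ring methylene groups, and the ethyl group stays on the carbonyl carbon, outside the ring.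

This reaction's class has a card, which rests on 39 reactions of our own computing; each is, as drawn, a 6 pi electrocyclic ring closure, and has a path that joins its two ends; all of them start from a 2-substituted hexatriene. A barrier counts from the minimum at the reactant end of the path; all energies are electronic, at ωB97M-V/def2-TZVP//B3LYP-D3(BJ)/def2-SVP in the gas phase. The card's barriers have a median of 22.8 kcal/mol; eight of ten lie between 21.2 kcal/mol and 24.1 kcal/mol. Tried on its own members, each left out in turn, the median of the others misses the calculated barrier by 1.0 kcal/mol on the mean; 90% of these estimates lie within two kcal/mol. Made without this reaction, the estimate is 22.9 kcal/mol. Computed for this reaction itself, the barrier is 21.6 kcal/mol. That lies inside the span of the card's middle eight tenths. At 1.3 kcal/mol too high, the estimate's miss is about as large as the card's mean error of 1.0 kcal/mol. At the saddle point, C4-C1 measures 2.27 Å to 2.29 Å in eight of ten of the card's reactions, 2.28 Å by the card's estimate and 2.28 Å in the calculation. The saddle point is early, judged by how far the bond changes have come.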